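How high is the barrier of `C/[CH:8]=[N:5]\[CH:3](N)[CH:2](O)[OH:1]>>O[CH:2]=[O:1].C[CH2:8]/[N:5]=[CH:3]\N`, and how far does the number differ from one level of theory to another?

Let us begin with the ring of six reacting atoms at the saddle point: H1, O1, C2, C3, N5 and C8. Every bond that changes lies in that ring. Now read the same atoms along the reactant as drawn. H1 is bonded to O1, and O1 is bonded to C2, which also carries a hydroxyl group. C2 is bonded to C3, which carries the amino group and is joined to N5. N5 is double-bonded to C8, and C8 carries the methyl group.

Now for what has to happen. H1 moves across from O1 to C8, so C8-H1 forms and O1-H1 breaks. C2-C3 breaks as well, and this splits the molecule in two. C2-O1 rises to a double bond, which leaves C2 in `O=CO`. C3-N5 rises to a double bond and C8-N5 drops to a single bond, which gives `CC/N=C\N`.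

The geometries come from an optimisation at B3LYP-D3(BJ)/def2-SVP in the gas phase, for the saddle point and for the minima on both sides. Every other level here is a single point on those structures. Two questions are open. How high is the saddle point above the reactant minimum? And how much energy separates the two ends of the path?

Unless something else is named, an energy here is an electronic energy at B3LYP-D3(BJ)/def2-SVP in the gas phase, and a barrier is counted from the minimum at the reactant end of the path. Take the level of the optimisation to begin with, where the calculation gives a barrier of 39.8 kcal/mol in electronic energy above the minimum at the reactant end of the path at B3LYP-D3(BJ)/def2-SVP in the gas phase. For the step as a whole, it finds a -13.6 kcal/mol reaction energy in electronic energy between the minima at the two ends of the path at B3LYP-D3(BJ)/def2-SVP in the gas phase.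

The next level to look at is B3LYP/def2-SVP, the same model with the dispersion term left out. Its single point comes to a barrier of 41.4 kcal/mol in electronic energy above the minimum at the reactant end of the path at B3LYP/def2-SVP//B3LYP-D3(BJ)/def2-SVP in the gas phase. The two ends of the path are separated by a -14.9 kcal/mol reaction energy in electronic energy between the minima at the two ends of the path at B3LYP/def2-SVP//B3LYP-D3(BJ)/def2-SVP in the gas phase. At B3LYP-D3(BJ)/def2-SVP, in electronic energy, the D3(BJ) dispersion term lowers the barrier, counted from the minimum at the reactant end of the path, by 1.6 kcal/mol.

Two levels remain, and each has a new functional and a new basis set. The single point at M06-2X/def2-TZVP yields a barrier of 48.8 kcal/mol in electronic energy above the minimum at the reactant end of the path at M06-2X/def2-TZVP//B3LYP-D3(BJ)/def2-SVP in the gas phase. For the whole step, the same level yields a -8.2 kcal/mol reaction energy in electronic energy between the minima at the two ends of the path at M06-2X/def2-TZVP//B3LYP-D3(BJ)/def2-SVP in the gas phase. Set against B3LYP-D3(BJ)/def2-SVP, M06-2X/def2-TZVP//B3LYP-D3(BJ)/def2-SVP raises the barrier, counted from the minimum at the reactant end of the path, by 9.0 kcal/mol, both in electronic energy in the gas phase.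

That leaves ωB97M-V/def2-TZVP, which gives a barrier of 50.7 kcal/mol in electronic energy above the minimum at the reactant end of the path at ωB97M-V/def2-TZVP//B3LYP-D3(BJ)/def2-SVP in the gas phase. Its value for the whole step is a -9.4 kcal/mol reaction energy in electronic energy between the minima at the two ends of the path at ωB97M-V/def2-TZVP//B3LYP-D3(BJ)/def2-SVP in the gas phase. Set against B3LYP-D3(BJ)/def2-SVP, ωB97M-V/def2-TZVP//B3LYP-D3(BJ)/def2-SVP raises the barrier, counted from the minimum at the reactant end of the path, by 11.0 kcal/mol, both in electronic energy in the gas phase.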